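Question: for the endo addition of `Cl[C:7]1=[CH:3][CH:6]=[CH:1]C1` to `O=C1C=CC(=O)[C:8](F)=[CH:5]1`, how high is the barrier, how long are the two forming bonds at the transition state, and where along bond formation does that transition state sit?

The forecaster thought of a cycloaddition in which the four-carbon unit of one ring adds across a double bond of the other through one transition state. The forecaster reasoned that the five-membered ring keeps the four carbons ready for reaction, so that no price for turning them into place should be paid. The forecaster judged the second molecule to be strongly activated by the two carbonyl groups beside its reacting double bond. From both points it expected a barrier below that of an unactivated pair. On the lengths, the forecaster argued that fluorine should pull density from C8 and that chlorine should push some density toward C1. It also thought that the size of the chlorine atom would keep C7 and C5 apart. The forecaster concluded that C1-C8 should be the tighter contact and C7-C5 the wider one, and it expected the difference to stay moderate. The forecaster pictured a transition state at the midpoint of bond formation.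

Now the structures as drawn, with names for the two molecules: partner A is `Cl[C:7]1=[CH:3][CH:6]=[CH:1]C1`, which bears C1, C3, C6 and C7, and partner B is `O=C1C=CC(=O)[C:8](F)=[CH:5]1`, which bears C5 and C8. The bonds C7-C5 and C1-C8 form. C7-C3, C6-C1 and C5-C8 each drop to a single bond, and C3-C6 rises to a double bond. Chlorine stands on C7 and fluorine on C8, while C1 and C5 each carry a hydrogen. At the transition state the reacting atoms make a ring of six atoms, in the endo arrangement.

The geometry comes next. The optimised saddle point has a C7-C5 distance of 2.19 Å at the transition state. On this contact, the forecast of 2.36 Å for C7-C5 came out 0.17 Å too long. The other contact shows a C1-C8 distance of 2.11 Å. The forecast of 2.20 Å for C1-C8 came out 0.09 Å too long, which counts as a hit. The motion across the saddle point belongs to a single imaginary frequency of 468i cm-1.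

For the energy a convention is needed: unless something else is named, an energy here is an electronic energy at ωB97M-V/def2-TZVP on geometries from B3LYP-D3(BJ)/def2-SVP in the gas phase, and a barrier is counted from the separated molecules. The geometry level itself yields a barrier in electronic energy above the separated molecules at B3LYP-D3(BJ)/def2-SVP in the gas phase that comes to 6.1 kcal/mol. A split of that value is available: the 22.6 kcal/mol of electronic energy to distort partner A, the 13.4 kcal/mol of electronic energy to distort partner B and the electronic interaction energy of -29.9 kcal/mol between them add up to the barrier of 6.1 kcal/mol in electronic energy above the separated molecules at B3LYP-D3(BJ)/def2-SVP in the gas phase. The single-point calculation on the same geometry finds a barrier in electronic energy above the separated molecules at ωB97M-V/def2-TZVP//B3LYP-D3(BJ)/def2-SVP in the gas phase that comes to 11.2 kcal/mol. As to the height, the blind forecast of 13.0 kcal/mol for the barrier in electronic energy above the separated molecules at ωB97M-V/def2-TZVP//B3LYP-D3(BJ)/def2-SVP in the gas phase came out 1.8 kcal/mol too high, which counts as a hit. Beyond the saddle point the product lies at a reaction energy in electronic energy between the separate, relaxed molecules of the two sides at ωB97M-V/def2-TZVP//B3LYP-D3(BJ)/def2-SVP in the gas phase that comes to -27.8 kcal/mol.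

What remains is the place of the transition state along bond formation, and for that a definition: the bond orders are of Wiberg's kind, in the IAO basis and the charges are IAO charges, at B3LYP-D3(BJ)/def2-SVP. In these terms, C7-C5 has made 41% of its change in bond order at the transition state, and C1-C8 has made 44% of its change in bond order. Over the pair, the two forming bonds have made 42% of their change in bond order on average. Regarding the position, the blind forecast that the transition state would be central holds: this is a central transition state.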